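`C[C:6]#[C:4]C.C[B:1](Cl)[Cl:2]`

Let me look at what sits on the reacting atoms. C6 and C4 are the two ends of a triple bond, and each carries one methyl group. B1 carries a methyl group and two chlorines, and Cl2 is one of those chlorines. The reaction as drawn is `C[C:6]#[C:4]C.C[B:1](Cl)[Cl:2]>>C/[C:6](=[C:4](\C)[Cl:2])[B:1](C)Cl`.

The step drawn here, read from left to right, is a haloboration of an alkyne, boron and the halogen adding to one side over four centres.

I count the changes. C6-B1 forms. C4-Cl2 forms. B1-Cl2 breaks. In the product, C6 and C4 are joined by a double bond.

Now the expectations from the structures. The forecaster reasoned that boron with two chlorines and one methyl group should lean on the triple bond. It reasoned that this pull would build positive character on C4 for the chlorine to attack. The forecaster thought that the methyl groups on the alkyne should stabilise that charge and lower the barrier somewhat. It expected them also to make the alkyne a less accessible partner than a terminal one. The forecaster argued that a four-centre addition should still face a barrier because the bonds change within a small ring.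

Then the balance of the whole step. The forecaster reasoned that losing the strong boron-chlorine bond would be costly. It expected the new carbon-boron bond to a vinyl carbon to be strong too. The forecaster judged that the carbon-chlorine bond should outweigh the weak pi bond that is consumed. It concluded that the step should be exothermic.

I need an energy scale now. Energies are given in electronic energy at ωB97M-V/def2-TZVP//B3LYP-D3(BJ)/def2-SVP in the gas phase, unless something else is named, and a barrier is counted from the separated molecules.

How high is the saddle point? The calculation arrives at a barrier of 13.8 kcal/mol in electronic energy above the separated molecules at ωB97M-V/def2-TZVP//B3LYP-D3(BJ)/def2-SVP in the gas phase. On the height of the climb, the blind forecast of 16.0 kcal/mol for the barrier in electronic energy above the separated molecules at ωB97M-V/def2-TZVP//B3LYP-D3(BJ)/def2-SVP in the gas phase was 2.2 kcal/mol too high.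

Next I keep the geometries and change the level. Keeping the structures of the saddle point and of the minima on both sides as B3LYP-D3(BJ)/def2-SVP gave them, the barrier in electronic energy above the separated molecules in the gas phase is 10.8 kcal/mol at B3LYP-D3(BJ)/def2-SVP, 16.8 kcal/mol at M06-2X/def2-TZVP, 14.3 kcal/mol at ωB97X-D/6-311+G(d,p) and 13.8 kcal/mol at ωB97M-V/def2-TZVP. I take the shifts one at a time. Set against B3LYP-D3(BJ)/def2-SVP, M06-2X/def2-TZVP//B3LYP-D3(BJ)/def2-SVP raises the barrier, counted from the separated molecules, by 6.0 kcal/mol, both in electronic energy in the gas phase. Set against B3LYP-D3(BJ)/def2-SVP, ωB97X-D/6-311+G(d,p)//B3LYP-D3(BJ)/def2-SVP raises the barrier, counted from the separated molecules, by 3.5 kcal/mol, both in electronic energy in the gas phase.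

Where does the step lead? The step shows a -5.4 kcal/mol reaction energy in electronic energy between the minima at the two ends of the path at ωB97M-V/def2-TZVP//B3LYP-D3(BJ)/def2-SVP in the gas phase. The same path carries a -5.7 kcal/mol reaction energy in electronic energy between the minima at the two ends of the path at B3LYP-D3(BJ)/def2-SVP in the gas phase. I also note a -10.4 kcal/mol reaction energy in electronic energy between the separate, relaxed molecules of the two sides at ωB97M-V/def2-TZVP//B3LYP-D3(BJ)/def2-SVP in the gas phase. The blind forecast of -21.0 kcal/mol for the reaction energy in electronic energy between the separate, relaxed molecules of the two sides at ωB97M-V/def2-TZVP//B3LYP-D3(BJ)/def2-SVP in the gas phase was 10.6 kcal/mol too low.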